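In `C[N-:3][N+:8]#[C:6]C(F)(F)F.CC[C:9]#[CH:2]>>CC[c:9]1[c:6](C(F)(F)F)[n:8][n:3](C)[cH:2]1`, which bonds have to be made and broken, and how does the barrier of this step come out?

As drawn, from left to right, this step is a 1,3-dipolar cycloaddition of a nitrile imine to an alkyne.

Two bonds have to be made, C6-C9 and N3-C2. None is broken outright: C6-N8 and C9-C2 are each drawn as triple bonds in the reactants, and each ends as a bond inside the new ring. No atom is lost, and the product holds every atom of both molecules.

Take the nitrile imine, `C[N-:3][N+:8]#[C:6]C(F)(F)F`. Its reacting atoms form a chain, N3 joined to N8 and N8 joined to C6. N3 carries a methyl group and the formal negative charge. N8 carries the formal positive charge and bears no substituent, its only neighbours being N3 and C6. C6 is joined to N8 by the triple bond and carries the trifluoromethyl group. The two ends of this chain, N3 and C6, are the atoms that take up the new bonds.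

Now the alkyne, `CC[C:9]#[CH:2]`, which is a terminal one. C9 carries an ethyl group, C2 a single hydrogen, and the triple bond joins the two. The pairing as drawn links the carbon with the trifluoromethyl group to the alkyne carbon with the ethyl group, and the nitrogen with the methyl group to the alkyne carbon with the hydrogen.

What is new in the product, `CC[c:9]1[cH:2][n:3](C)[n:8][c:6]1C(F)(F)F`, is a ring of five atoms with no formal charges left on it. C6 and C9 are now neighbours in that ring, bearing the trifluoromethyl and ethyl groups, and C2 now has N3 as a neighbour, with its hydrogen and the methyl group still in place.

Counted from the separated molecules; in this class two molecules meet at the saddle point; all at B3LYP-D3(BJ)/def2-SVP, geometries and harmonic frequencies too, as ideal gases at 298.15 K and 1 atm each. A Gibbs free energy of activation adds to the electronic barrier the changes in zero-point energy, thermal enthalpy and, times minus the temperature, entropy. The barrier goes from 4.1 kcal/mol in electronic energy to 18.0 kcal/mol in free energy: by +13.9 kcal/mol. Two molecules become one unit at the saddle point, so free motion turns into vibration: the entropy term alone comes to +13.5 kcal/mol. In the 108 reactions counted for this class the median correction is +12.3 kcal/mol, four in five from +11.3 kcal/mol to +13.9 kcal/mol; here it lies at the upper end of that range. Adding 12.3 kcal/mol to the electronic barrier of each of these reactions gave the one in free energy to within 1.6 kcal/mol in at least four cases in five: the margin to keep. For this reaction the sum is 16.4 kcal/mol, the computed barrier 18.0 kcal/mol: a gap of 1.6 kcal/mol, inside the margin.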